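`C[N-:7][N+:6]#[C:8]C(F)(F)F.c1cncc(C[C:2]#[CH:1])c1`

A methyl group sits on N7 and a trifluoromethyl group on C8 in the step `C[N-:7][N+:6]#[C:8]C(F)(F)F.c1cncc(C[C:2]#[CH:1])c1>>C[n:7]1[n:6][c:8](C(F)(F)F)[cH:1][c:2]1Cc1cccnc1`. N6 stands between those two atoms. On the alkyne, C1 bears a hydrogen, while C2 bears a methylene that leads on to a pyridine ring.

What must change? Two bonds form, C8-C1 and N7-C2. The drawn product carries a five-membered ring, and the methylene arm now stands on C2.

The step drawn here, read from left to right, is a 1,3-dipolar cycloaddition of a nitrile imine to an alkyne.

How high should the barrier be? The forecaster reasoned that the trifluoromethyl group would lower the empty orbital of the dipole. The forecaster assumed that the methylene would insulate the pyridine from the alkyne. The forecaster expected a cost from bending the dipole and the alkyne. It reasoned that the trifluoromethyl group would leave the barrier below that of a dipole lacking it.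

How much energy should the step release? The forecaster reasoned that two pi bonds would give way to two new single bonds. It reasoned that the new ring and the loss of the charge-separated dipole would add to the release.

What follows is electronic energy at ωB97M-V/def2-TZVP on geometries from B3LYP-D3(BJ)/def2-SVP in the gas phase, with each barrier counted from the separated molecules, wherever nothing else is named. At the saddle point, where the reacting atoms form a ring of five atoms, the calculation gives a 7.0 kcal/mol barrier in electronic energy above the separated molecules at ωB97M-V/def2-TZVP//B3LYP-D3(BJ)/def2-SVP in the gas phase. The blind forecast of 9.0 kcal/mol for the barrier in electronic energy above the separated molecules at ωB97M-V/def2-TZVP//B3LYP-D3(BJ)/def2-SVP in the gas phase lies 2.0 kcal/mol over the calculated value and counts as a hit.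

What happens to that barrier as the kind of energy changes? Zero-point energy is the vibrational energy that a molecule retains even in its lowest state. With that term in the count, the saddle point shows a 7.4 kcal/mol barrier in electronic energy with zero-point energy above the separated molecules at ωB97M-V/def2-TZVP//B3LYP-D3(BJ)/def2-SVP in the gas phase. Enthalpy comes next, with a 7.2 kcal/mol barrier in enthalpy above the separated molecules at ωB97M-V/def2-TZVP//B3LYP-D3(BJ)/def2-SVP in the gas phase.

Free energy is the following kind, and here the step has a 20.7 kcal/mol barrier in free energy (harmonic, 1 atm) above the separated molecules at ωB97M-V/def2-TZVP//B3LYP-D3(BJ)/def2-SVP in the gas phase. Going from electronic energy to free energy (harmonic, 1 atm) at B3LYP-D3(BJ)/def2-SVP in the gas phase raises the barrier, counted from the separated molecules, by 13.7 kcal/mol. Treating the low modes after Grimme yields a 21.6 kcal/mol barrier in free energy (low modes after Grimme, 1 atm) above the separated molecules at ωB97M-V/def2-TZVP//B3LYP-D3(BJ)/def2-SVP in the gas phase. The other standard state brings an 18.8 kcal/mol barrier in free energy (harmonic, 1 M) above the separated molecules at ωB97M-V/def2-TZVP//B3LYP-D3(BJ)/def2-SVP in the gas phase. That state, with the low modes treated after Grimme, brings a 19.7 kcal/mol barrier in free energy (low modes after Grimme, 1 M) above the separated molecules at ωB97M-V/def2-TZVP//B3LYP-D3(BJ)/def2-SVP in the gas phase.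

Where does the step lead? The path ends with a -112.9 kcal/mol reaction energy in electronic energy between the minima at the two ends of the path at ωB97M-V/def2-TZVP//B3LYP-D3(BJ)/def2-SVP in the gas phase. The calculation also holds a -108.5 kcal/mol reaction energy in electronic energy between the minima at the two ends of the path at B3LYP-D3(BJ)/def2-SVP in the gas phase. The step further shows a -119.8 kcal/mol reaction energy in electronic energy between the separate, relaxed molecules of the two sides at ωB97M-V/def2-TZVP//B3LYP-D3(BJ)/def2-SVP in the gas phase. The blind forecast of -76.0 kcal/mol for the reaction energy in electronic energy between the separate, relaxed molecules of the two sides at ωB97M-V/def2-TZVP//B3LYP-D3(BJ)/def2-SVP in the gas phase lies 43.8 kcal/mol over the calculated value.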